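In `CC[C:8]1=[CH:1][CH2:2][N:6]=[N:9][C@@H:7]1c1ccccc1>>CC/[C:8]([CH:1]=[CH2:2])=[CH:7]/c1ccccc1.[N:6]#[N:9]`, two bonds have to break: C2-N6 and C7-N9. Nothing has to be made between atoms that start out unbonded; the making happens in bonds that are already there, namely C2-C1, C8-C7 and N9-N6.

The step drawn here, read from left to right, is a retro-Diels-Alder loss of dinitrogen from a 3,6-dihydropyridazine to a diene.

Start on the left-hand side. The starting material `CC[C:8]1=[CH:1][CH2:2][N:6]=[N:9][C@@H:7]1c1ccccc1` is a ring of six atoms: going round, C8, C1, C2, N6, N9 and C7, with C7 joined back to C8. As drawn, the ring has two double bonds, one between C8 and C1 and one between N6 and N9. The two nitrogens carry no substituents; each is bonded only to the other and to one ring carbon.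

Now the groups, since a synthetic chemist reads those next. C2 is a methylene carbon, with two hydrogens, bonded to C1 and N6. C7 is a stereocentre, with one hydrogen and a phenyl group, bonded to C8 and N9. The two carbons that give up nitrogen therefore differ as drawn: C2 bears hydrogens alone, and C7 bears the phenyl group. C8, next to C7, carries an ethyl group. C1, next to C2, carries one hydrogen.

On the right-hand side stand two molecules, dinitrogen `[N:6]#[N:9]` and the diene `[CH2:2]=[CH:1]/[C:8](=[CH:7]\c1ccccc1)CC`. Here is the bookkeeping, bond by bond. C2-N6 breaks. C7-N9 breaks. N9-N6 rises to a triple bond, and that nitrogen pair leaves as a free molecule. C2-C1 rises to a double bond. C8-C7 rises to a double bond. C1-C8 drops to a single bond.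

The four carbons C2, C1, C8 and C7 stay joined in a row and make up the diene. In that diene, C2 is a terminal methylene end. C7 keeps its hydrogen and its phenyl group but is no longer a stereocentre, being now doubly bonded to C8. C8 keeps its ethyl group.

All of this happens in one drawn step. The question for this step is how far C2-N6 and C7-N9 have come at the saddle point.

Energies are electronic, at B3LYP-D3(BJ)/def2-SVP in the gas phase, counted from the minimum at the reactant end of the path; how far a bond has come means the share made of its change in Wiberg bond order between the path's two ends. This step's barrier is 10.3 kcal/mol and its reaction energy -30.6 kcal/mol. At the saddle point C2-N6 measures 1.74 Å (bond order 0.65) and C7-N9 measures 1.98 Å (bond order 0.49). The 274 steps of its class, computed alike, have a median of 38% for how far the two breaking bonds have come at the saddle point, and eight of ten lie between 35% and 41%; here it is 40% on the mean: this step lies at the upper edge of that span, within a point of its end. Halved at the median of their reaction energies, -31.5 kcal/mol, these steps show a median of 38% at the saddle points of the more downhill half and of 39% in the other half: within a point of each other: in this class the two halves do not part; this step is of the less downhill half. Its class beside two others computed alike, in the order of their median reaction energies; each gives that median and the median of how far the bonds have come at the saddle points: this step's class, 274 steps: -31.5 kcal/mol, 38%; a [2+2] cycloaddition of two ketenes to a 4-alkylidene beta-lactone (the diketene type), 251 steps: -30.8 kcal/mol, 33%; a [1,5]-sigmatropic shift of a silyl group around a cyclopentadiene ring, 152 steps: +1.4 kcal/mol, 51%. A next step of this step's class has 3 points to allow for around the class's median: eight of ten or more of its steps keep within that.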